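In `CC[S@:4](=O)[O:8][CH2:9][C:6]#[C:7]c1ccccc1>>CC[S@:4](=O)(=[O:8])[C:7](c1ccccc1)=[C:6]=[CH2:9]` the bond to make is C7-S4 and the bond to break is C9-O8. As drawn, from left to right, this step is a [2,3] rearrangement of a propargyl sulfinate to an allenyl sulfone. In the reactant, S4 is drawn as a stereocentre and carries an ethyl group, a doubly bonded oxygen and the singly bonded O8. O8 links that sulfur to C9, a methylene carbon with two hydrogens. C9 is bonded to C6, one end of the carbon-carbon triple bond, and the other end, C7, bears a phenyl group. C7 stands two bonds away from C9, and the new bond to sulfur forms at this alkyne carbon. In the product, S4 is a sulfone sulfur bonded to C7 and to two doubly bonded oxygens, one of them O8. C7, C6 and C9 make up the allene, with C6 in the middle and C9 as its methylene end. O8-S4 rises to a double bond and C6-C9 rises to a double bond, while C7-C6 goes from a triple bond to a double bond. At the saddle point, S4, O8, C9, C6 and C7 form a ring of five atoms. The barriers told here are electronic energies, all at B3LYP-D3(BJ)/def2-SVP; as its zero a barrier has the reactant at its lowest located minimum; no structure was relaxed in a solvent model: each such model acts on the gas-phase geometries as they are. This step has a barrier of 33.2 kcal/mol in the gas phase and one of 30.8 kcal/mol in a conductor-like polarizable continuum model of acetonitrile; the shift with the change of medium is -2.4 kcal/mol. In the class as counted, 79 steps, the median of the shifts is -1.9 kcal/mol, and -3.1 kcal/mol to -1.3 kcal/mol is the span of eight in ten; this step is one of the counted; it lies within that span. Should a further step of the class come up, the barrier in the conductor-like model of acetonitrile is estimated as the one in the gas phase less 1.9 kcal/mol, plus or minus 1.2 kcal/mol, the farthest that the span runs from its median; such a margin leaves the continuum model's own error aside; more than half of the median shift is margin here (1.2 kcal/mol of 1.9 kcal/mol): the direction carries to a further step, the size much less so. Carried out on this step, the rule gives 33.2 kcal/mol less 1.9 kcal/mol, that is 31.3 kcal/mol, beside 30.8 kcal/mol computed in the conductor-like model of acetonitrile; the two lie 0.5 kcal/mol apart, inside the margin; had nothing been taken off, 2.4 kcal/mol would lie between the two. The def2-SVP basis is too small for the bonds of oxidised sulfur. This step's gas-phase barrier is better taken from ωB97M-V/def2-TZVP, which on the same geometries gives 27.8 kcal/mol.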